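At the reactant end of the path stands `C=[C-:5][N@@H+:1](N)[CH2:9][CH:2]=[CH2:4]`. The nitrogen N1 carries a formal positive charge and four substituents: a hydrogen, an amino group, the vinyl carbon C5 with its formal negative charge, and the methylene carbon C9. C9 is joined to C2, and C2 is doubly bonded to the terminal carbon C4.

The product is `C=[C:5]([CH:2]1[CH2:4][CH2:9]1)[NH:1]N`. Reading one structure against the other gives the list of changes. C2-C5 forms, C4-C9 forms, and C9-N1 breaks. C2-C4 drops to a single bond. C2, C4 and C9 end as a three-membered ring attached to C5, while N1 stays on C5 and is neutral. The reacting atoms N1, C5, C2, C4 and C9 form a ring of five atoms at the transition state.

Three things are open. Where do the atoms stand, and what is the energy, at the two ends of the stretch in which the bonds change? Which bond changes before which? Where does the transition state lie, and how high is it?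

Two conventions come before any figure. For the bonds, by bond order is meant the Wiberg bond order in the IAO basis. For the energies, the level is B3LYP-D3(BJ)/def2-SVP in the gas phase and the energies are given in electronic energy, unless something else is named; a barrier is counted from the minimum at the reactant end of the path.

What is there to look at close to the reactant end of the stretch? The distance from the anionic carbon C5 to the inner alkene carbon C2, the distance between C4 and C9, and the bond that holds C9 on nitrogen. The calculation gives that at 2% of the stretch of the path in which the bonds change the electronic energy at B3LYP-D3(BJ)/def2-SVP in the gas phase is 12.3 kcal/mol above the minimum at the reactant end of the path, with C2-C5 at 2.27 Å (bond order 0.15), C4-C9 at 2.51 Å (0.02), C9-N1 at 1.51 Å (0.91).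

Do the changes come one after the other? Each bond has a mark on the path that can be asked for. For the bond to the vinyl carbon, C2-C5 is half changed at 28% of the stretch of the path in which the bonds change. For the link to nitrogen, C9-N1 is half changed at 61% of that stretch, and for the ring closure, C4-C9 is half changed at 65% of that stretch. As for the sequence, along the path C2-C5 changes before C4-C9, and along the path C9-N1 lags behind C2-C5. On the shape of the whole, the path runs in one stage.

Where is the top? By the calculation, the transition state comes at 53% of the stretch of the path in which the bonds change, and judged by how far the bond changes have come, the transition state is central. The same three distances are the things to watch there: at 53% of the stretch of the path in which the bonds change the electronic energy at B3LYP-D3(BJ)/def2-SVP in the gas phase is 33.8 kcal/mol above the minimum at the reactant end of the path, with C2-C5 at 1.63 Å (bond order 0.79), C4-C9 at 2.40 Å (0.24), C9-N1 at 1.75 Å (0.63). Among the bonds, C2-C5 is further along than C9-N1 at the transition state.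

How high is the climb? The path's own level gives a barrier of 33.8 kcal/mol in electronic energy above the minimum at the reactant end of the path at B3LYP-D3(BJ)/def2-SVP in the gas phase. A single-point energy on the same geometries gives a barrier of 37.5 kcal/mol in electronic energy above the minimum at the reactant end of the path at ωB97M-V/def2-TZVP//B3LYP-D3(BJ)/def2-SVP in the gas phase.

What remains is the product end of the stretch. There the points of interest are the closing side of the three-membered ring, the separation of C9 from N1, and the energy against the starting minimum. The calculation gives that at 98% of the stretch of the path in which the bonds change the electronic energy at B3LYP-D3(BJ)/def2-SVP in the gas phase is -14.1 kcal/mol above the minimum at the reactant end of the path, with C2-C5 at 1.51 Å (bond order 0.96), C4-C9 at 1.91 Å (0.90), C9-N1 at 2.42 Å (0.03).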